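The forecaster saw the two drawn structures, the list of bonds that change, the level of theory and the medium, and no number from any calculation. The reactant is `NC(O)[CH2:7][O:1][C-:5]=[NH2+:9]` and the product is `NC(O)[CH:7]1[CH:5]([NH2:9])[O:1]1`. Read side by side, the drawings say this much: C5 carries a formal negative charge and N9 a formal positive one in the reactant, and both atoms are drawn neutral in the product. C5 is bonded to O1, and O1 to C7, on both sides. C7-H7 breaks, C5-H7 forms, and C7-C5 forms, so a three-membered ring of C7, C5 and O1 closes. The reacting atoms C7, H7 and C5 themselves make up a ring of three atoms at the transition state.

From these drawings the forecaster reasoned that the charge-separated reactant is best thought of as a singlet carbene centred on C5. It reasoned that the lone pairs of the two neighbouring heteroatoms would stabilise this carbene and that such a species should be reluctant to insert. The forecaster argued that this stabilisation would be given up as C5 changes its bonding, and that forging a small ring at an acute angle should add to the cost. The substituent on C7 was expected to give only slight help. On the geometry, the forecaster pictured H7 held between C7 and C5 with its old bond stretched beyond a normal length. It expected C7 and C5 to have approached each other while still standing apart from the distance of the finished ring bond. The forecaster judged that a stabilised reactant set against a small-ring product should place the transition state centrally.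

Geometry comes before energy. At the saddle point the calculation gives lengths of 1.27 Å for C5-H7 and 1.95 Å for C7-C5 and 1.49 Å for C7-H7 at the transition state. A word on definitions is needed here: charges are IAO charges and bond orders are Wiberg bond orders in the IAO basis, at B3LYP-D3(BJ)/def2-SVP on the data set's geometries. In these terms the calculation gives C7-H7 with a bond order of 0.32 at the transition state and C5-H7 with a bond order of 0.58. For the ring-closing contact, the bond order of C7-C5 at the transition state, 0.47, is smaller than that of C5-H7, 0.58. On how far each has come: C7-H7 has made 67% of its change in bond order at the transition state, and C5-H7 has made 63% of its change in bond order. For the carbon-carbon contact, C7-C5 has made 46% of its change in bond order. As an overall figure, on average the three forming and breaking bonds stand at 59% of their change in bond order. The two bonds from C5 to its heteroatoms appear as C5-N9 with a bond order of 1.36 and C5-O1 with a bond order of 0.98.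

For the energies a convention is required: barriers are counted from the reactant as the data set optimised it on its own; unless something else is named they are given in electronic energy, in the gas phase, at B3LYP-D3/TZVP. The energies are the RGD1 data set's own, at B3LYP-D3/TZVP; the set assigned the saddle point to this reaction with a trained classifier and reports no path followed from it at a DFT level; bond orders and charges are ours, at B3LYP-D3(BJ)/def2-SVP on the data set's geometries. What is shown therefore rests on three stationary structures and on that assignment. The calculation gives a barrier of 50.4 kcal/mol in electronic energy at B3LYP-D3/TZVP in the gas phase (above the reactant as the data set optimised it on its own). Between the two sides it gives a reaction energy of -9.0 kcal/mol in electronic energy at B3LYP-D3/TZVP in the gas phase (between the molecules of the two sides, each as the data set optimised it on its own). For the way back it gives a reverse barrier of 59.4 kcal/mol in electronic energy at B3LYP-D3/TZVP in the gas phase (above the product as the data set optimised it on its own).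

The verdicts can now be taken item by item. On the height of the barrier, the blind forecast of 45.0 kcal/mol for the barrier in electronic energy at B3LYP-D3/TZVP in the gas phase (above the reactant as the data set optimised it on its own) came out 5.4 kcal/mol too low. On the ring-closing distance, the blind forecast of 1.95 Å for C7-C5 at the transition state came out exactly right, which counts as a hit. On the breaking bond to hydrogen, the forecast of 1.35 Å for C7-H7 came out 0.14 Å too short, which counts as a hit. On the character of the saddle point, the blind forecast that the transition state would be central holds: the saddle point is central.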